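Read from the drawn structures, the case is a furan and a substituted acrolein. In `Br[c:6]1o[cH:2][cH:1][cH:8]1` the ring is five-membered, with an oxygen atom between C6 and C2; C6 bears the bromine atom, while C2, C1 and C8 each bear a hydrogen. In `O=C[C:4](F)=[CH2:3]` the alkene carbon C4 bears both the fluorine atom and the aldehyde group, and C3 is an unsubstituted methylene end. The product `O=C[C@@:4]1(F)[C@:6]2(Br)O[C@@H:2]([CH:1]=[CH:8]2)[CH2:3]1` shows what has to happen. C6-C4 forms and C2-C3 forms, so the two halogen-bearing carbons become neighbours. C6-C8 drops to a single bond, C1-C2 drops to a single bond, C4-C3 drops to a single bond, and C8-C1 rises to a double bond. The oxygen atom remains attached to C6 and C2 and becomes a bridge in the bicyclic product.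

At the saddle point the reacting atoms form a ring of six atoms, with an endo arrangement and the s-cis form of the aldehyde partner. This saddle point and the minima on both sides of it were optimised at B3LYP-D3(BJ)/def2-SVP in the gas phase; the two other levels considered are single points on those geometries. Two questions are open. What does a change of level do to the barrier of this step? And what values does each level assign?

As a convention for what comes next, energies are given in electronic energy at B3LYP-D3(BJ)/def2-SVP in the gas phase, unless something else is named, and a barrier is counted from the separated molecules.

The shifts come before the absolute values, each counted from the level of the geometries. In electronic energy in the gas phase, the change from B3LYP-D3(BJ)/def2-SVP to PBE0-D3(BJ)/def2-TZVP//B3LYP-D3(BJ)/def2-SVP moves the barrier, counted from the separated molecules, by 0.4 kcal/mol, which counts as about the same. For the remaining level, in electronic energy in the gas phase, the change from B3LYP-D3(BJ)/def2-SVP to ωB97M-V/def2-TZVP//B3LYP-D3(BJ)/def2-SVP raises the barrier, counted from the separated molecules, by 6.0 kcal/mol. These statements concern this saddle point alone and carry no judgement on which value is right.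

As for the barriers themselves, in the same order of levels, on the geometries optimised at B3LYP-D3(BJ)/def2-SVP, the saddle point's and those of the minima on both sides, the barrier in electronic energy above the separated molecules in the gas phase comes to 13.1 kcal/mol at B3LYP-D3(BJ)/def2-SVP, 12.7 kcal/mol at PBE0-D3(BJ)/def2-TZVP and 19.2 kcal/mol at ωB97M-V/def2-TZVP.

The reaction energies belong to a separate question: where does the bicyclic product lie relative to the two reactants? The level of the geometries yields a reaction energy in electronic energy between the separate, relaxed molecules of the two sides at B3LYP-D3(BJ)/def2-SVP in the gas phase that comes to -10.0 kcal/mol. The first single-point treatment has a reaction energy in electronic energy between the separate, relaxed molecules of the two sides at PBE0-D3(BJ)/def2-TZVP//B3LYP-D3(BJ)/def2-SVP in the gas phase that comes to -15.2 kcal/mol. The other single-point treatment arrives at a reaction energy in electronic energy between the separate, relaxed molecules of the two sides at ωB97M-V/def2-TZVP//B3LYP-D3(BJ)/def2-SVP in the gas phase that comes to -15.7 kcal/mol.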